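`CCOC(=O)[C:9]1=[CH:7][CH:1]=[C:4](C)[CH2:10][S:8](=O)(=O)[CH2:5]1`

C10-S8 and C5-S8 are the two bonds that have to break in `CCOC(=O)[C:9]1=[CH:7][CH:1]=[C:4](C)[CH2:10][S:8](=O)(=O)[CH2:5]1>>CCOC(=O)[C:9](/[CH:7]=[CH:1]\[C:4](C)=[CH2:10])=[CH2:5].O=[S:8]=O`. The step drawn here, read from left to right, is a cheletropic loss of sulfur dioxide from a 2,7-dihydrothiepine 1,1-dioxide to a hexa-1,3,5-triene whose middle double bond is cis along the chain. No pair of atoms that stands apart on the left is joined by a new bond on the right.

What does the reactant hold at these atoms? It is a seven-membered ring of six carbons and one sulfur. S8 carries two oxygens and stands between two methylene carbons, C5 and C10. C5 is joined to C9, which carries the ethyl ester group and a double bond to C7. C7 and C1 each carry one hydrogen and are joined by a single bond. C1 has a double bond to C4, and C4 carries a methyl group and is joined to C10.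

What becomes of the sulfur? S8 departs with both its oxygens as sulfur dioxide, `O=S=O`, and is bound to no carbon.

Where do the double bonds stand once the ring is open? C10-C4 rises to a double bond, C1-C7 rises to a double bond, and C9-C5 rises to a double bond. C4-C1 drops to a single bond, and C7-C9 drops to a single bond.

What is new in the organic product? `[CH2:10]=[C:4](C)/[CH:1]=[CH:7]\[C:9](=[CH2:5])C(=O)OCC` is an open chain, and C5 and C10 are now its two methylene ends.

Measured from the reactant at its lowest located minimum, the two barriers share one level, B3LYP-D3(BJ)/def2-SVP in the gas phase, which also gave geometries and harmonic frequencies; in this class one molecule passes through the saddle point. To the electronic barrier is added the change in zero-point energy, the energy that a molecule's vibrations keep even at absolute zero. In electronic energy the barrier is 21.6 kcal/mol, with zero-point energy 19.0 kcal/mol: this step's correction comes to -2.6 kcal/mol. Over 109 counted steps of the class: a median correction of -2.7 kcal/mol, -3.0 kcal/mol to -2.5 kcal/mol for four in five; this step's correction lies inside that range. For a further step of the class: its electronic barrier less 2.7 kcal/mol, margin 0.3 kcal/mol: enough in at least four of five counted steps. For this step the median correction gives 18.9 kcal/mol, the computed barrier 19.0 kcal/mol: a gap of 0.1 kcal/mol, inside the margin. With the geometries unchanged, a better level, ωB97M-V/def2-TZVP, gives this step an electronic barrier of 37.8 kcal/mol.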